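The azide `N#CC[N:6]=[N+:4]=[N-:5]` carries a cyanomethyl group on N6, the substituted nitrogen; N4 stands in the middle of the nitrogen chain and N5 at its free end. The alkene `CCC[C:3]1=[CH:9]CCC1` has its double bond C3-C9 inside a five-membered carbon ring. C3 bears the propyl group, and C9 bears one hydrogen. Each end of the azide can go to either end of the double bond, and that gives two rival paths from the same pair of molecules. On the propyl-bearing carbon at substituted nitrogen path, `N#CC[N:6]=[N+:4]=[N-:5].CCC[C:3]1=[CH:9]CCC1>>CCC[C@@:3]12CCC[C@@H:9]1[N:5]=[N:4][N:6]2CC#N`, N6-C3 and N5-C9 form. On the propyl-bearing carbon at terminal nitrogen path, `N#CC[N:6]=[N+:4]=[N-:5].CCC[C:3]1=[CH:9]CCC1>>CCC[C@:3]12CCC[C@H:9]1[N:6](CC#N)[N:4]=[N:5]2`, N6-C9 and N5-C3 form. Each path makes two new bonds, C3-C9 drops to a single bond, as does N4-N6, and a new five-membered ring closes on N4, N5, N6, C3 and C9. In `CCC[C@@:3]12CCC[C@@H:9]1[N:5]=[N:4][N:6]2CC#N` the nitrogen with the cyanomethyl group is bonded to the propyl-bearing C3. In `CCC[C@:3]12CCC[C@H:9]1[N:6](CC#N)[N:4]=[N:5]2` that nitrogen is bonded to C9, and N5 is bonded to C3.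

From these structures one would expect the cyano group to pull electron density out of the azide. The forecaster reasoned that the encounter would then be governed mainly by electron flow from the alkene into the azide. In the forecaster's view N5 would be the most electrophilic end of the azide. The alkene's filled orbital should be largest at C9, and that should join C9 to N5. The propyl group was thought to let C3 carry partial positive charge, and C3 should then pair with the more nucleophilic N6. The forecaster argued that the approach of N6 to the propyl-bearing C3 would work the other way. It judged that the cyanomethyl group would be slender enough to keep this cost small, and it reasoned that the cost would be too small to overturn the electronic preference. The forecaster expected that the propyl-bearing carbon at substituted nitrogen path would have the lower barrier.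

Unless something else is named, barriers are counted from the separated molecules and given in electronic energy, in the gas phase, at ωB97M-V/def2-TZVP//B3LYP-D3(BJ)/def2-SVP. The barriers of the two paths: the blind forecast that the propyl-bearing carbon at substituted nitrogen path would have the lower barrier does not hold: the barrier in electronic energy above the separated molecules at ωB97M-V/def2-TZVP//B3LYP-D3(BJ)/def2-SVP in the gas phase on the propyl-bearing carbon at terminal nitrogen path, 16.9 kcal/mol, and that on the propyl-bearing carbon at substituted nitrogen path, 16.4 kcal/mol, are about the same.

Each path passes through a transition state in which the reacting atoms form a ring of five atoms. Along the path that joins N6 to C3 and N5 to C9, N5-C9 at the transition state of the propyl-bearing carbon at substituted nitrogen path, 2.13 Å, is shorter than N6-C3, 2.27 Å. On the rival path, which joins N6 to C9 and N5 to C3, N5-C3 at the transition state of the propyl-bearing carbon at terminal nitrogen path, 2.16 Å, is shorter than N6-C9, 2.24 Å.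

Back at the two barriers, the barrier in electronic energy above the separated molecules at ωB97M-V/def2-TZVP//B3LYP-D3(BJ)/def2-SVP in the gas phase of the propyl-bearing carbon at substituted nitrogen path and that of the propyl-bearing carbon at terminal nitrogen path lie 0.5 kcal/mol apart, which counts as about the same. The propyl-bearing carbon at substituted nitrogen path and the propyl-bearing carbon at terminal nitrogen path lie too close to name a winner.

The next question concerns the two saddle points side by side, and for it the bond orders are of Wiberg's kind, in the IAO basis, at B3LYP-D3(BJ)/def2-SVP. Judged by these orders, the mean share of their change in bond order that the two forming bonds have made at the transition state of the propyl-bearing carbon at terminal nitrogen path, 31%, and that at the transition state of the propyl-bearing carbon at substituted nitrogen path, 31%, are about the same. As for the balance between the two new bonds, the synchronicity at the transition state of the propyl-bearing carbon at terminal nitrogen path, 0.91, is larger than that at the transition state of the propyl-bearing carbon at substituted nitrogen path, 0.85. On the position of the saddle point along the path, the transition state is early in both paths.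

At the product end of the two paths, the reaction energy in electronic energy between the separate, relaxed molecules of the two sides at ωB97M-V/def2-TZVP//B3LYP-D3(BJ)/def2-SVP in the gas phase on the propyl-bearing carbon at substituted nitrogen path, -36.3 kcal/mol, is higher than that on the propyl-bearing carbon at terminal nitrogen path, -38.7 kcal/mol. Recounted with the method of the geometries, the barrier in electronic energy above the separated molecules at B3LYP-D3(BJ)/def2-SVP in the gas phase on the propyl-bearing carbon at terminal nitrogen path, 10.3 kcal/mol, and that on the propyl-bearing carbon at substituted nitrogen path, 9.7 kcal/mol, are about the same.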